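`COC[N+:2]([B-:1](C)(C)[CH2:5][CH:3]=[CH2:8])=[CH2:9]`

Two bonds are at stake here: C8-C9 has to be made and C5-B1 has to be broken, and you can read both off the reaction as drawn, `COC[N+:2]([B-:1](C)(C)[CH2:5][CH:3]=[CH2:8])=[CH2:9]>>COC[N:2]([B:1](C)C)[CH2:9][CH2:8][CH:3]=[CH2:5]`. As drawn, from left to right, this step is a transfer of the allyl group from boron to the imine carbon within the adduct of an allylborane with an imine, over a ring of six, giving an aminoborane. What do you have on the left? One molecule, with a formal plus charge on N2 and a formal minus charge on B1, and these two atoms are bonded to each other. B1 carries two methyl groups and the allyl group, attached through its methylene end C5. In that allyl group C5 is singly bonded to C3, and C3 is doubly bonded to the terminal methylene carbon C8. What else does N2 carry? A methoxymethyl group and a double bond to C9, a second terminal methylene carbon. And the right-hand side? C8-C3 drops to a single bond, C3-C5 rises to a double bond and N2-C9 drops to a single bond, and the new C8-C9 bond gives N2 a chain of four carbons with C5 as its terminal alkene carbon. B1 now holds just its two methyl groups and N2, and neither atom carries a formal charge. At the saddle point the six reacting atoms B1, C5, C3, C8, C9 and N2 form a ring in the boat shape. One level throughout, B3LYP-D3(BJ)/def2-SVP, geometries and harmonic frequencies included; 298.15 K, an ideal gas at 1 atm; in this class one molecule passes through the saddle point; each barrier is taken from the reactant at its lowest located minimum. To the electronic barrier are added the changes in zero-point energy and thermal enthalpy and the entropy term, which is minus the temperature times the change in entropy. A barrier of 7.9 kcal/mol in free energy stands beside this step's electronic barrier of 7.5 kcal/mol: the correction is +0.4 kcal/mol. The entropy term alone comes to +1.1 kcal/mol: a single molecule keeps its translation and nearly all its rotation on the way to the saddle point. Four in five of 192 counted steps of the class show a correction from +1.0 kcal/mol to +2.4 kcal/mol, median +1.6 kcal/mol; this step's correction lies under that range. For a further step of the class: its electronic barrier plus 1.6 kcal/mol, margin 0.8 kcal/mol: enough in at least four of five counted steps. 7.5 kcal/mol plus 1.6 kcal/mol makes 9.1 kcal/mol; computed: 7.9 kcal/mol; the gap, 1.2 kcal/mol, lies outside the margin.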